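Which bonds have to be made and broken in `C/[N+:3]([O-:1])=[CH:5]/c1ccccc1F.FC(F)(F)[C:2]#[CH:7]>>C[N:3]1[O:1][C:2](C(F)(F)F)=[CH:7][C@H:5]1c1ccccc1F`? Two bonds form, C5-C7 and O1-C2. None has to break outright: C5-N3 drops to a single bond, and C7-C2 drops to a double bond.

As drawn, from left to right, this step is a 1,3-dipolar cycloaddition of a nitrone to an alkyne.

What does the nitrone `C/[N+:3]([O-:1])=[CH:5]/c1ccccc1F` bring to the reacting atoms? It brings a chain of three, O1, N3 and C5. O1 is bonded to N3 alone and carries the formal negative charge. N3 carries the formal positive charge and is joined to C5 by a double bond. Beyond the chain, N3 bears a methyl group. C5 bears one hydrogen and a fluorophenyl group, whose fluorine stands ortho to the ring carbon attached to C5.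

What does the alkyne `FC(F)(F)[C:2]#[CH:7]` bring? It brings two atoms, C2 and C7, joined by a triple bond. Their substituents differ. C2 bears a trifluoromethyl group, and C7 bears one hydrogen, which makes this a terminal alkyne.

Which end of the one partner meets which end of the other? O1 goes to C2, the carbon with the trifluoromethyl group. C5 goes to C7, the carbon with the hydrogen. The two carbons that bear the substituents of the ring-to-be are thus O-bound C2 on one side and N-bound C5 on the other, with C7 between them.

What stands at the end of the step? The product `C[N:3]1[O:1][C:2](C(F)(F)F)=[CH:7][C@H:5]1c1ccccc1F` is a ring of five atoms, which runs N3, O1, C2, C7, C5 and back to N3. The formal charges of the nitrone are gone. The one double bond of the ring joins C2 and C7. The methyl group stays on N3, and the trifluoromethyl group stays on C2. C5 now has four single bonds, to N3, C7, its hydrogen and the fluorophenyl group, and it is drawn as a stereocentre of defined configuration.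

What lies between these two ends? One saddle point, from which the path was followed down to both sides. There the reacting atoms O1, N3, C5, C7 and C2 form a ring of five atoms, closed by the two forming bonds C5-C7 and O1-C2. How far have those two bonds come at that point, and where does this step stand among its like?

Energies are electronic, at B3LYP-D3(BJ)/def2-SVP in the gas phase, counted from the complex of the two partners; how far a bond has come means the share made of its change in Wiberg bond order between the path's two ends. The step has a barrier of 14.1 kcal/mol and a reaction energy of -40.5 kcal/mol. The saddle point has C5-C7 at 2.21 Å (bond order 0.33) and O1-C2 at 2.03 Å (bond order 0.34).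

The 223 steps of its class, computed alike, have a median of 31% for how far the two forming bonds have come at the saddle point, and eight of ten lie between 28% and 33%; here it is 33% on the mean: this step lies at the upper edge of that span. Cut in two at their median reaction energy, -43.3 kcal/mol, these steps part so: the more downhill half has its saddle points at a median of 29%, the other half at 32%: in this class the bonds have come less far at the saddle points of the more downhill steps; this step is of the less downhill half. Beside two other classes computed alike, from the most downhill on, each with its median reaction energy and the median of how far the bonds have come at its saddle points: this step's own class, 223 steps: -43.3 kcal/mol, 31%; 94 steps of the kind a six-electron ring closure of a dienylketene to a cyclohexa-2,4-dienone: -28.2 kcal/mol, 28%; 408 steps of the kind a cheletropic loss of sulfur dioxide from a 3-sulfolene to a diene: +1.1 kcal/mol, 54%. At the more reliable ωB97M-V/def2-TZVP the median reaction energy for the cheletropic loss of sulfur dioxide from a 3-sulfolene to a diene would be about +14 kcal/mol in place of +1.1 kcal/mol.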